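`CO[C:9]1=[CH:7][CH:3]=[CH:4]C1.O=C[C:1](F)=[CH2:8]`

Let us draw the ring in which the bonds change: C9, C7, C3, C4, C8, C1, and back to C9. That is the ring of six atoms at the transition state, which is endo and has the formyl group s-cis to the C1-C8 double bond. Four of its atoms come from `CO[C:9]1=[CH:7][CH:3]=[CH:4]C1`, where C9 carries the methoxy group and C4 stands at the other end of the two conjugated double bonds. The remaining two come from `O=C[C:1](F)=[CH2:8]`, where C1 carries both the fluorine and the formyl group and C8 is the methylene end.

We read the changes off the drawing. C9-C1 forms and C4-C8 forms. C9-C7 drops to a single bond, C3-C4 drops to a single bond, and C1-C8 drops to a single bond. C7-C3 rises to a double bond. The product is `CO[C@:9]12C[C@H:4]([CH:3]=[CH:7]1)[CH2:8][C@:1]2(F)C=O`, a bicycle in which the methoxy-bearing C9 and the fluorine-bearing C1 are neighbours.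

Now we ask our questions. How high is the saddle point? And when we say "the barrier", which number do we mean, if the same geometries are evaluated in other ways?

We need a convention before any energy goes on the board: barriers are counted from the separated molecules; unless something else is named they are given in electronic energy, in the gas phase, at ωB97M-V/def2-TZVP//B3LYP-D3(BJ)/def2-SVP. Under that convention the calculation finds a barrier of 11.1 kcal/mol in electronic energy above the separated molecules at ωB97M-V/def2-TZVP//B3LYP-D3(BJ)/def2-SVP in the gas phase.

What do the other levels give for the same saddle point? We write them in one row: on the geometries optimised at B3LYP-D3(BJ)/def2-SVP, the saddle point's and those of the minima on both sides, the barrier in electronic energy above the separated molecules in the gas phase comes to 3.5 kcal/mol at B3LYP-D3(BJ)/def2-SVP, 7.1 kcal/mol at B3LYP-D3(BJ)/def2-TZVP, 8.0 kcal/mol at M06-2X/6-311+G(d,p), 10.1 kcal/mol at M06-2X/def2-TZVP and 11.1 kcal/mol at ωB97M-V/def2-TZVP.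

Next we go through the shifts one at a time. To begin, in electronic energy in the gas phase, the change from B3LYP-D3(BJ)/def2-SVP to B3LYP-D3(BJ)/def2-TZVP//B3LYP-D3(BJ)/def2-SVP raises the barrier, counted from the separated molecules, by 3.6 kcal/mol. Then, in electronic energy in the gas phase, the change from B3LYP-D3(BJ)/def2-SVP to M06-2X/6-311+G(d,p)//B3LYP-D3(BJ)/def2-SVP raises the barrier, counted from the separated molecules, by 4.5 kcal/mol. And finally, in electronic energy in the gas phase, the change from B3LYP-D3(BJ)/def2-SVP to M06-2X/def2-TZVP//B3LYP-D3(BJ)/def2-SVP raises the barrier, counted from the separated molecules, by 6.6 kcal/mol.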